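`CO[c:4]1[cH:6][cH:2]o[cH:8]1.Fc1ccccc1C[CH:3]=[O:9]`

The ring of reacting atoms at the saddle point has six members: C2, C6, C4, C8, O9 and C3. The step that brings them into that ring is drawn here: `CO[c:4]1[cH:6][cH:2]o[cH:8]1.Fc1ccccc1C[CH:3]=[O:9]>>CO[C:4]1=[CH:6][C@@H:2]2O[C@H:8]1[O:9][C@@H:3]2Cc1ccccc1F`. As drawn, from left to right, this step is a hetero-Diels-Alder reaction of a diene with a heterodienophile.

What do the two molecules bring to that ring? In `CO[c:4]1[cH:6][cH:2]o[cH:8]1`, a five-membered ring with one oxygen, the methoxy group stands on C4. C2 and C8 are the two carbons bonded to the ring oxygen, and C6 lies between C2 and C4. In `[O:9]=[CH:3]Cc1ccccc1F`, C3 is double-bonded to O9 and carries the methylene group that leads to the fluorinated benzene ring.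

Which bonds change on the way to `CO[C:4]1=[CH:6][C@@H:2]2O[C@H:8]1[O:9][C@@H:3]2Cc1ccccc1F`? Two bonds form, C2-C3 and C8-O9. C6-C4 rises to a double bond. C2-C6 drops to a single bond, C4-C8 drops to a single bond, and C3-O9 drops to a single bond. In the product the original ring oxygen still joins C2 to C8, and O9 joins C8 to C3.

Where was the geometry found? The saddle point, which is endo, and the minima on both sides were optimised at B3LYP-D3(BJ)/def2-SVP in the gas phase. Every other level here is a single point on those structures. Two such levels stand beside it: B3LYP/def2-SVP has the same basis set and lacks the dispersion term, and B3LYP-D3(BJ)/6-31G(d) keeps that term and has another basis set.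

What does going from the geometry's own level to each of the others do to the barrier? Unless something else is named, an energy here is an electronic energy at B3LYP-D3(BJ)/def2-SVP in the gas phase and a barrier is counted from the separated molecules. First comes the level that lacks the dispersion term. At B3LYP-D3(BJ)/def2-SVP, in electronic energy, the D3(BJ) dispersion term lowers the barrier, counted from the separated molecules, by 11.0 kcal/mol. Then comes the other basis set. In electronic energy in the gas phase, the change from B3LYP-D3(BJ)/def2-SVP to B3LYP-D3(BJ)/6-31G(d)//B3LYP-D3(BJ)/def2-SVP lowers the barrier, counted from the separated molecules, by 1.8 kcal/mol.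

How high is the barrier itself at each of the three levels? The barrier in electronic energy above the separated molecules in the gas phase, always with the saddle point and the minima on both sides as optimised at B3LYP-D3(BJ)/def2-SVP, comes to 19.5 kcal/mol at B3LYP-D3(BJ)/def2-SVP, 30.5 kcal/mol at B3LYP/def2-SVP and 17.7 kcal/mol at B3LYP-D3(BJ)/6-31G(d).

What remains is the energy of the whole step, from the separate reactants to the separate product. The calculation begins with a -1.3 kcal/mol reaction energy at B3LYP-D3(BJ)/def2-SVP in the gas phase, in electronic energy, between the separate, relaxed molecules of the two sides. With the dispersion term removed, the figure is a 6.3 kcal/mol reaction energy at B3LYP/def2-SVP//B3LYP-D3(BJ)/def2-SVP in the gas phase, in electronic energy, between the separate, relaxed molecules of the two sides. With the other basis set, the step comes out at a -4.2 kcal/mol reaction energy at B3LYP-D3(BJ)/6-31G(d)//B3LYP-D3(BJ)/def2-SVP in the gas phase, in electronic energy, between the separate, relaxed molecules of the two sides.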